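In `CCO[C:6](C)=[CH2:1].C[C:3](=[O:5])[O:10][OH:2]>>CCO[C@:6]1(C)[CH2:1][O:2]1.C[C:3]([OH:5])=[O:10]`, C1-O2, C6-O2 and H2-O5 have to form and O2-H2 and O2-O10 have to break. Read it the way you read any scheme, by following each atom across the arrow. The left-hand partner is an enol ether: C6 carries an ethoxy group and a methyl group, and its double bond runs to the methylene end, C1. The other partner is peracetic acid: C3 carries a methyl group, a double bond to O5 and a single bond to O10, and O10 is joined to O2, which holds H2. On the right stand an epoxide and acetic acid. The epoxide has a three-membered ring of C1, C6 and O2, so the oxygen that crosses over is O2, the end oxygen of the peroxide link. With O2 on both carbons, C1-C6 drops to a single bond. In the epoxide C6 holds four different groups, namely O2, C1, the methyl group and the ethoxy oxygen, and it is drawn with one fixed configuration. What stays behind is the rest of the acid, and it has to rearrange. H2 moves over to O5, the carbonyl oxygen of the same molecule. C3-O5 drops to a single bond and O10-C3 rises to a double bond, so O5 becomes the hydroxyl oxygen of acetic acid and O10 becomes its carbonyl oxygen. The ethoxy group and both methyl groups ride through unchanged. All of these changes belong to one step, with one saddle point between the complex of the two partners and the products. How high is that pass?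

Each number in a solvent rests on single points at the gas-phase geometries, in electronic energy at B3LYP-D3(BJ)/def2-SVP, and is set against the gas phase; the barrier is counted from the complex of the two partners; up to 0.5 kcal/mol counts as about the same. For this step the calculation finds a barrier of 16.6 kcal/mol in the gas phase. In acetonitrile the conductor-like model lowers the barrier by 4.2 kcal/mol and SMD lowers it by 3.2 kcal/mol. In toluene the conductor-like model lowers the barrier by 2.2 kcal/mol and SMD lowers it by 1.8 kcal/mol. In the conductor-like model the barrier comes out 2.0 kcal/mol lower in acetonitrile than in toluene. The charges are IAO charges. The named atoms are the two alkene carbons C1 and C6, the peracid atoms C3, O2, O5 and O10, and the acid hydrogen H2, and at them C1-O2, C6-O2 and H2-O5 form, O2-H2 and O2-O10 break, C1-C6 drops to a single bond, C3-O5 drops to a single bond and O10-C3 rises to a double bond. At the transition state the named atoms bear 0.26 e more charge, signs aside, than at the reactant end of the path. Take 100 steps computed alike whose named atoms bear over 0.10 e more charge, signs aside, at the transition state: acetonitrile in the conductor-like model lowers the barrier in 64 of them, leaves it about the same in 20 and raises it in 16; this step is among the 64 with the lower barrier; in SMD acetonitrile lowers this step's barrier.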